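The question is how high the barrier of the step below is, how long its two changing bonds are at the transition state, and where that transition state sits between reactant and product. The forecaster could see the structures, the bonds that change, the level and the medium; it could see no number of the calculation.

The step as drawn is `CC(=O)[N:6]=[S@@:2](C1CCC1)[CH2:9][C:3](C)=[CH2:7]>>CC(=O)[N:6]([CH2:7][C:3](C)=[CH2:9])[S:2]C1CCC1`.

As drawn, from left to right, this step is a [2,3] rearrangement of an allyl sulfilimine to an N-allyl sulfenamide.

In the reactant, S2 carries the cyclobutyl group, a double bond to N6 and the methylene carbon C9. N6 bears the acetyl group. C9 is joined to C3, which bears a methyl group and a double bond to the terminal methylene carbon C7. In the product, N6 bears the acetyl group, S2 and C7, and the double bond lies between C3 and C9. So C7-N6 forms and C9-S2 breaks, while C3-C9 rises to a double bond and C7-C3 and S2-N6 each drop to a single bond.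

The forecaster reasoned that the acyl group on N6 would make this nitrogen a weaker nucleophile and raise the barrier somewhat. It argued that the same group should also favour the migration. The forecaster thought that the methyl group on C3 would slightly accelerate the step. On that reasoning the forecaster guessed a figure for the barrier. The forecaster expected the forming C7-N6 bond to be still long at the transition state. It expected the breaking C9-S2 bond to be stretched noticeably beyond its normal length. The forecaster reasoned that a strong carbon-nitrogen bond replacing a weak carbon-sulfur bond should release energy, and that this would push the transition state toward the reactant side. The forecaster concluded that the geometry should sit roughly midway between reactant and product, so that the transition state would be central.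

Now to the calculation, which locates a transition state with a single imaginary frequency of 234i cm-1. Of the stretching of the two forming and breaking bonds in the imaginary mode, C7-N6 makes up 72%, and of the stretching of the two forming and breaking bonds in the imaginary mode, C9-S2 makes up 28%.

For the forming bond, the path ends on C7-N6 measuring 1.47 Å at the product end of the path. The optimised structure has C7-N6 measuring 2.27 Å at the transition state. The forecast of 2.20 Å for C7-N6 proved 0.07 Å too short, which counts as a hit.

For the breaking bond, the path opens with C9-S2 measuring 1.87 Å at the reactant end of the path. Next comes C9-S2 measuring 2.55 Å at the transition state. The forecast of 2.40 Å for C9-S2 proved 0.15 Å too short, which counts as a hit.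

Next the bonding itself: the charges are IAO charges and the bond orders are of Wiberg's kind, in the IAO basis, at B3LYP-D3(BJ)/def2-SVP. The two bonds named in the drawing stand as C7-N6 with a bond order of 0.30 at the transition state and C9-S2 with a bond order of 0.30. Between them, the carbon chain carries C3-C9 with a bond order of 1.46 and C7-C3 with a bond order of 1.45. C7-N6 has made 30% of its change in bond order, whereas C9-S2 has made 65% of its change in bond order. The two forming and breaking bonds have made 48% of their change in bond order on average, with a synchronicity of 0.64 at the transition state.

The blind forecast that the transition state would be central holds: the saddle point is central.

As for the sequence, along the path C9-S2 changes before C7-N6, and the path runs in one stage. Sulfur and nitrogen enter the step with 0.84 e on S2 at the reactant end of the path and -0.71 e on N6. They then carry 0.50 e on S2 at the transition state and -0.56 e on N6.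

The energies remain. The level is ωB97M-V/def2-TZVP//B3LYP-D3(BJ)/def2-SVP in the gas phase, the energies are given in electronic energy and a barrier is counted from the reactant at its lowest located minimum, unless something else is named. The step as a whole comes out with a -21.2 kcal/mol reaction energy in electronic energy between the reactant and the product, each at its lowest located minimum at ωB97M-V/def2-TZVP//B3LYP-D3(BJ)/def2-SVP in the gas phase. The climb to the transition state is a 25.3 kcal/mol barrier in electronic energy above the reactant at its lowest located minimum at ωB97M-V/def2-TZVP//B3LYP-D3(BJ)/def2-SVP in the gas phase. The blind forecast of 22.0 kcal/mol for the barrier in electronic energy above the reactant at its lowest located minimum at ωB97M-V/def2-TZVP//B3LYP-D3(BJ)/def2-SVP in the gas phase proved 3.3 kcal/mol too low.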